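`C/[N+:1]([CH2-:6])=[CH:9]/c1ccc(F)cc1.CS[C:2]#[CH:5]`

The question is what the group on C2 of the alkyne does to the barrier of this cycloaddition when a methylthio group stands there in one member and a bromo group in the other. The methylthio member is drawn as `C/[N+:1]([CH2-:6])=[CH:9]/c1ccc(F)cc1.CS[C:2]#[CH:5]>>CS[C:2]1=[CH:5][CH2:6][N:1](C)[C@@H:9]1c1ccc(F)cc1`. The bromo member is the same reaction with `[CH:5]#[C:2]Br` in place of `[CH:5]#[C:2]SC`; the other partner, `[CH2-:6]/[N+:1](C)=[CH:9]\c1ccc(F)cc1`, is common to both. That partner carries a fluorophenyl group on C9, a methyl group on N1 and a methylene end at C6, with the formal positive charge on N1 and the formal negative charge on C6. The alkyne has two reacting carbons: C2 bears the varied group and C5 bears only hydrogen. C9-C2 forms at the carbon with the varied group, and C6-C5 forms at the other end of the triple bond. C9-N1 drops to a single bond, C2-C5 drops from a triple to a double bond, and a ring of five atoms closes through C2, C5, C6, N1 and C9. So the change sits directly on an atom that gains a bond.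

The forecaster reasoned that the partner with C6 and C9 would be the electron-rich one. The forecaster expected the barrier to depend mainly on how low the empty orbital of the alkyne would lie. The forecaster reasoned that the bromo group would pull that orbital down and make C2 more willing to accept C9. The forecaster reasoned that the methylthio group would donate lone pairs into the triple bond, and it expected that donation to raise the orbital and work against the pairing. The forecaster concluded that the bromo member would have the lower barrier by a moderate but clear margin.

Barriers are counted from the separated molecules; unless something else is named they are given in electronic energy, in the gas phase, at ωB97M-V/def2-TZVP//B3LYP-D3(BJ)/def2-SVP. The blind forecast that the bromo member would have the lower barrier does not hold: the barrier in electronic energy above the separated molecules at ωB97M-V/def2-TZVP//B3LYP-D3(BJ)/def2-SVP in the gas phase for the methylthio member, -1.5 kcal/mol, is lower than that for the bromo member, 0.4 kcal/mol. Concerning the size of the gap, the blind forecast of 3.0 kcal/mol for the gap by which the bromo member would lie below the other, both barriers taken in electronic energy above the separated molecules at ωB97M-V/def2-TZVP//B3LYP-D3(BJ)/def2-SVP in the gas phase, came out 4.9 kcal/mol too large. Going from the bromo group to the methylthio group on C2, the barrier in electronic energy above the separated molecules at ωB97M-V/def2-TZVP//B3LYP-D3(BJ)/def2-SVP in the gas phase of the methylthio member lies 1.9 kcal/mol below that of the bromo member.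

The transition states come next, with the two forming bonds as the place to look, C9-C2 at the varied carbon and C6-C5 at the other end of the alkyne. Here the charges are IAO charges and the bond orders are of Wiberg's kind, in the IAO basis, at B3LYP-D3(BJ)/def2-SVP. The transition state is early in both members. C6-C5 and C9-C2 are about equally far along at the transition state of the bromo member. For how evenly the two bonds change in each member, the synchronicity at the transition state of the methylthio member, 0.75, is smaller than that at the transition state of the bromo member, 0.93. The two members are about the same in the mean share of their change in bond order that the two forming bonds have made, the charge on C9 and the charge on C6, all at the transition state.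

At the carbon that carries the varied group, the charge on C2 at the transition state of the bromo member, -0.21 e, is more positive than that at the transition state of the methylthio member, -0.25 e. Its neighbour C5 carries -0.25 e on C5 at the transition state of the bromo member, beside -0.27 e on C5 at the transition state of the methylthio member.

The step ends in `CSC1=CCN(C)[C@@H]1c1ccc(F)cc1` and `CN1CC=C(Br)[C@H]1c1ccc(F)cc1`, and the reaction energy in electronic energy between the separate, relaxed molecules of the two sides at ωB97M-V/def2-TZVP//B3LYP-D3(BJ)/def2-SVP in the gas phase for the bromo member, -93.6 kcal/mol, is lower than that for the methylthio member, -88.8 kcal/mol. A second pair of barriers stands beside the first: the barrier in electronic energy above the separated molecules at B3LYP-D3(BJ)/def2-SVP in the gas phase for the methylthio member, -4.2 kcal/mol, is lower than that for the bromo member, -2.0 kcal/mol.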